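Begin with the bonds that change, here in the drawing: `[CoH:3]<-1(<-[C-]#[O+])(<-[P:2](C)(C)C)(<-[C-]#[O+])<-[CH:5](=[CH2:4]1)Cn1/c(scc1C)=N\N=C\c1ccc([N+]([O-])=O)s1>>[Co:3]([CH2:4][CH2:5]Cn1/c(=N\N=C\c2sc([N+]([O-])=O)cc2)scc1C)(<-[P:2](C)(C)C)(<-[C-]#[O+])<-[C-]#[O+]`. C5-H3 forms while Co3-H3 and Co3-C5 turn into an agostic contact. What happens here is a hydride shift from cobalt to the inner carbon of a bound alkene.

What sits on the metal? At the start Co3 bears trimethylphosphine and two carbon monoxide ligands. Cobalt also carries the hydride H3 and the alkene C4-C5. C4 is the terminal methylene, and the inner carbon C5 bears the side chain. That chain is a methylene joined to the nitrogen of a thiazoline ring, which carries a methyl group and a hydrazone link ending in a nitrothiophene. In the drawing of the final form, C4 is a methylene bonded to Co3, and C5 carries the former H3, C4 and the side chain. Watch H3, C4 and C5, and keep an eye on P2. The neural network potential OrbMol v2 supplied the structures and energies; OrbMol v2 imitates ωB97M-V/def2-TZVPD, and a small network taught at this level on like steps corrected both geometries and energies.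

The drawing gives you connections and leaves the geometry open, which brings some questions. How does the alkene lie on the metal? At the start the alkene lies across the line from Co3 to H3, and at the transition state it is still partly turned. Where does the phosphine stand? At the start P2 stands opposite H3 on Co3, and at the end it stands beside H3. What does the metal still hold in the final form? Though it is not drawn, at the end H3 and C5 are still held by Co3, an agostic contact. Which spin does the complex carry? The complex was treated as a singlet throughout.

Now follow the atoms, starting with the travelling hydrogen. Co3-H3 reads 1.49 Å at the top of the barrier, against 1.46 Å in the starting form and 1.75 Å in the final form. C5-H3 is 1.59 Å at the top of the barrier and 1.17 Å in the final form. How does the metal hold C5? In the starting form Co3-C5 is 2.07 Å, at the top of the barrier 2.11 Å, in the final form 2.22 Å. What about the alkene carbons? C5-C4 passes from 1.39 Å in the starting form to 1.41 Å at the top of the barrier and to 1.50 Å in the final form. Co3-C4 runs from 2.05 Å at the top of the barrier to 1.96 Å in the final form. And the phosphine? Co3-P2 is 2.23 Å in the starting form, 2.18 Å at the top of the barrier and 2.17 Å in the final form. Which angle frames the hydrogen at the saddle point? The angle C4-Co3-H3 measures 85° at the top of the barrier.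

Now turn to the energies. Numbers mean gas-phase electronic energy, measured from the starting form. You climb a 10.2 kcal/mol barrier. One starting conformer stands behind the barrier. The step ends 2.4 kcal/mol above its start. What should you keep in mind about these figures? Electronic energies include no zero-point energy, while a hydrogen moves in this step. And what about the alternatives? Forms with the ligands rearranged were not computed. No other reactive group of the molecule was tested. The drawing fixed which carbon ends on cobalt, and the calculation did not choose it.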